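Bonds to make, reading `Clc1ccc([N:7]=[N+:3]=[N-:1])cc1.COC(=O)C[C:9]#[C:4]C>>COC(=O)C[c:9]1[n:1][n:3][n:7](-c2ccc(Cl)cc2)[c:4]1C`: N7-C4 and N1-C9. Those two form; the other changes sit in bonds that stay bonds.

As drawn, from left to right, this step is a 1,3-dipolar cycloaddition of an azide to an alkyne.

Partners, straight off the drawing. In `[N-:1]=[N+:3]=[N:7]c1ccc(Cl)cc1` the nitrogen chain runs N7, N3, N1, with the chlorophenyl ring on N7 and N1 as the open end. In `C[C:4]#[C:9]CC(=O)OC` the triple bond is C4-C9, with a methyl group on C4 and, on C9, a methylene that carries the ester group. So N7 has to reach the methyl-bearing carbon, and N1 the carbon with the ester arm. The new five-membered ring in the product holds N1, N3, N7, C4 and C9. The chlorophenyl ring stays on N7, the methyl group on C4 and the ester arm on C9.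

Note for later on where the structures come from: the saddle point and the minima on both sides were optimised at B3LYP-D3(BJ)/def2-SVP. Every other level here is a single point on those same structures. At the saddle point the reacting atoms form a ring of five atoms.

Open questions for this one step. How high is the barrier to that saddle point? How many kcal/mol separate one level from another on the same structures? And what is the reaction energy at each of them?

Here the level is B3LYP-D3(BJ)/def2-SVP in the gas phase, energies are told in electronic energy and a barrier is measured from the separated molecules, save where something else is named.

Shifts come first, basis set before functional. The opening comparison swaps the basis set and leaves the rest of the level's name alone. Going from B3LYP-D3(BJ)/def2-SVP to B3LYP-D3(BJ)/6-31G(d)//B3LYP-D3(BJ)/def2-SVP, in electronic energy in the gas phase, lowers the barrier, counted from the separated molecules, by 1.6 kcal/mol. The second comparison changes both parts of the name. Going from B3LYP-D3(BJ)/def2-SVP to ωB97X-D/def2-TZVP//B3LYP-D3(BJ)/def2-SVP, in electronic energy in the gas phase, raises the barrier, counted from the separated molecules, by 8.1 kcal/mol.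

Now the barriers themselves, in that same sequence, starting from the level of the geometry. The optimised saddle point stands at a barrier of 12.7 kcal/mol above the separated molecules, in electronic energy at B3LYP-D3(BJ)/def2-SVP in the gas phase. The basis-set single point gives a barrier of 11.1 kcal/mol above the separated molecules, in electronic energy at B3LYP-D3(BJ)/6-31G(d)//B3LYP-D3(BJ)/def2-SVP in the gas phase. The remaining single point gives a barrier of 20.8 kcal/mol above the separated molecules, in electronic energy at ωB97X-D/def2-TZVP//B3LYP-D3(BJ)/def2-SVP in the gas phase.

Reaction energies get their own note, taken in the same sequence. The optimised minima give a reaction energy of -72.0 kcal/mol between the separate, relaxed molecules of the two sides, in electronic energy at B3LYP-D3(BJ)/def2-SVP in the gas phase. The basis-set single point comes to a reaction energy of -73.9 kcal/mol between the separate, relaxed molecules of the two sides, in electronic energy at B3LYP-D3(BJ)/6-31G(d)//B3LYP-D3(BJ)/def2-SVP in the gas phase. The remaining single point comes to a reaction energy of -71.5 kcal/mol between the separate, relaxed molecules of the two sides, in electronic energy at ωB97X-D/def2-TZVP//B3LYP-D3(BJ)/def2-SVP in the gas phase.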